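Notes on `C[SiH:6](C)[O:9]/[CH:1]=[CH:8]\[CH:4]=[N:7]\c1ccccc1F>>C[SiH:6](C)[N:7](c1ccccc1F)/[CH:4]=[CH:8]\[CH:1]=[O:9]`: N7-Si6 has to be made and O9-Si6 has to be broken.

As drawn, from left to right, this step is a 1,5-shift of a silyl group from oxygen to nitrogen.

Left side, `C[SiH:6](C)[O:9]/[CH:1]=[CH:8]\[CH:4]=[N:7]\c1ccccc1F`: an open chain of five heavy atoms runs O9, C1, C8, C4, N7, and the silyl group sits on the oxygen end. In this molecule C1 and C8 share a double bond, as do C4 and N7, with a single bond between C8 and C4. One end of the chain is a silyl enol ether and the other end is an imine. Si6 bears one hydrogen and two methyl groups. N7 bears a phenyl ring with a fluorine on the ring carbon next to the one attached to N7.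

Right side, `C[SiH:6](C)[N:7](/[CH:4]=[CH:8]\[CH:1]=[O:9])c1ccccc1F`: this is an isomer of the left-hand molecule, an aldehyde at the C1 end and an enamine at the other, with the silyl group on nitrogen. The chain has two double bonds on each side of the arrow, but they are different ones. C1-O9 rises to a double bond and C4-C8 rises to a double bond. C8-C1 drops to a single bond and N7-C4 drops to a single bond. As drawn, N7 has two bonded neighbours on the left and three on the right, and O9 has two on the left and one on the right. Neither side carries a formal charge on any atom.

For both reaction energies the reactant side's energy is taken off the product side's: a difference between the reactant and the product, each at its lowest located minimum; the geometries, the harmonic frequencies and the energies all come from one level, B3LYP-D3(BJ)/def2-SVP in the gas phase; in this class one molecule becomes another; 298.15 K, every species an ideal gas at 1 atm. This step has an electronic reaction energy of 2.1 kcal/mol; in free energy it stands at 2.3 kcal/mol: a correction of +0.2 kcal/mol. This correction is made of +0.3 kcal/mol in zero-point energy and thermal enthalpy and -0.1 kcal/mol in the entropy term. For the 14,077 computed steps of whatever class in which one molecule becomes another, the largest with 26 non-hydrogen atoms, the corrections centre on a median of 0.0 kcal/mol, with four in five between -1.7 kcal/mol and +2.8 kcal/mol; for a step whose class is not counted, that gives: the electronic reaction energy as it stands, margin 2.8 kcal/mol. Set apart as this class, 66 counted steps show a median correction of +1.4 kcal/mol, with +0.3 kcal/mol to +2.5 kcal/mol for four in five; this step's own correction lies under that range. With the class known, add 1.4 kcal/mol to a further step's electronic reaction energy to get the one in free energy, with a margin of 1.1 kcal/mol, as far as that range reaches from the median; the margins told here describe the correction's spread, not the reaction energy's accuracy. Here the rule by the count of molecules leaves 2.1 kcal/mol as it stands, and the calculation gives 2.3 kcal/mol: a gap of 0.2 kcal/mol, inside that rule's margin of 2.8 kcal/mol. By the class's median, 2.1 kcal/mol plus 1.4 kcal/mol, the estimate for this step is 3.5 kcal/mol: a gap of 1.2 kcal/mol to the computed 2.3 kcal/mol, outside the class's margin of 1.1 kcal/mol; of the two the rule by the count of molecules lands nearer.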